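Question: how high is the barrier when `[CH2:7]=[N+:5]([O-:3])C1CC1` adds to `O=C1[CH:2]=[CH:6]CO1`, and what does that figure depend on?

Start from the structures as drawn. In the nitrone, N5 carries a cyclopropyl group and a formal positive charge, O3 carries the negative charge, and C7 is an unsubstituted methylene end. In the lactone, C2 sits next to the carbonyl carbon and C6 next to the ring methylene that is bonded to the ring oxygen. C7-C2 forms and O3-C6 forms, giving `O=C1OC[C@@H]2ON(C3CC3)C[C@H]12`. The reacting atoms form a ring of five atoms at the transition state, and the path treated is the endo one.

The forecaster reasoned that the conjugated ester would activate the ring alkene only weakly. It thought that a cyclic alkene, whose two carbons must pyramidalise, should be harder to attack than an open-chain acrylate. The barrier was therefore expected toward the upper end of what nitrone additions to activated alkenes would give. For the reaction energy, the forecaster argued that trading two pi bonds for two sigma bonds should release much energy, but that the ring fusion and the lost conjugation of the nitrone would take some of it back.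

A convention comes before any energy: barriers are counted from the separated molecules; unless something else is named they are given in electronic energy, in the gas phase, at ωB97M-V/def2-TZVP//B3LYP-D3(BJ)/def2-SVP. For this saddle point the calculation finds a barrier of 10.7 kcal/mol in electronic energy above the separated molecules at ωB97M-V/def2-TZVP//B3LYP-D3(BJ)/def2-SVP in the gas phase. On the height of the step, the blind forecast of 15.0 kcal/mol for the barrier in electronic energy above the separated molecules at ωB97M-V/def2-TZVP//B3LYP-D3(BJ)/def2-SVP in the gas phase was 4.3 kcal/mol too high. The blind forecast of -26.0 kcal/mol for the reaction energy in electronic energy between the separate, relaxed molecules of the two sides at ωB97M-V/def2-TZVP//B3LYP-D3(BJ)/def2-SVP in the gas phase was 8.9 kcal/mol too high.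

Now the kind of energy. Zero-point energy is the vibrational energy that a molecule keeps even in its lowest vibrational state. Including it yields a barrier of 12.4 kcal/mol in electronic energy with zero-point energy above the separated molecules at ωB97M-V/def2-TZVP//B3LYP-D3(BJ)/def2-SVP in the gas phase. The thermal terms lead to a barrier of 11.7 kcal/mol in enthalpy above the separated molecules at ωB97M-V/def2-TZVP//B3LYP-D3(BJ)/def2-SVP in the gas phase. The next kind is a barrier of 25.7 kcal/mol in free energy (harmonic, 1 atm) above the separated molecules at ωB97M-V/def2-TZVP//B3LYP-D3(BJ)/def2-SVP in the gas phase. With the low modes treated differently, the same saddle point has a barrier of 25.9 kcal/mol in free energy (low modes after Grimme, 1 atm) above the separated molecules at ωB97M-V/def2-TZVP//B3LYP-D3(BJ)/def2-SVP in the gas phase. In the other standard state it has a barrier of 24.0 kcal/mol in free energy (low modes after Grimme, 1 M) above the separated molecules at ωB97M-V/def2-TZVP//B3LYP-D3(BJ)/def2-SVP in the gas phase.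

Next the level of theory, on unchanged geometries: the barrier in electronic energy above the separated molecules in the gas phase, always with the saddle point and the minima on both sides as optimised at B3LYP-D3(BJ)/def2-SVP, comes to 5.8 kcal/mol at B3LYP-D3(BJ)/def2-SVP, 9.1 kcal/mol at PBE0-D3(BJ)/def2-TZVP, 7.3 kcal/mol at ωB97X-D/def2-SVP and 10.7 kcal/mol at ωB97M-V/def2-TZVP.

Finally the medium. For acetonitrile, going from the gas phase to the SMD (solvation model based on density) continuum model of acetonitrile at B3LYP-D3(BJ)/def2-SVP, in electronic energy, raises the barrier, counted from the separated molecules, by 3.1 kcal/mol. For toluene, going from the gas phase to the SMD (solvation model based on density) continuum model of toluene at B3LYP-D3(BJ)/def2-SVP, in electronic energy, raises the barrier, counted from the separated molecules, by 2.2 kcal/mol.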